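In `O=[N+]([O-])c1ccc([N:2]=[N+:6]=[N-:8])cc1.C[C:4]#[CH:5]>>C[c:4]1[n:8][n:6][n:2](-c2ccc([N+](=O)[O-])cc2)[cH:5]1` the bonds to be made are N2-C5 and N8-C4. No bond is broken outright: the atoms of N6-N8 and C5-C4 stay joined in the product. The step drawn here, read from left to right, is a 1,3-dipolar cycloaddition of an azide to an alkyne.

What does the azide bring to these bonds? It is a chain of three nitrogens, N2, N6 and N8. N2 is bonded to a benzene ring that carries a nitro group para to it. N6, in the middle of the chain, bears a formal positive charge. N8, the terminal atom, bears a formal negative charge, and N6-N8 is drawn as a double bond.

What does the alkyne bring? It is propyne, and C5-C4 is its triple bond. C4 is the internal carbon and bears the methyl group. C5 is the terminal carbon and bears a hydrogen.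

Which end meets which? As drawn, N2-C5 joins the nitrogen bearing the aryl group to the carbon bearing the hydrogen, and N8-C4 joins the terminal nitrogen to the carbon bearing the methyl group.

What is new in the product? It has a five-membered ring of three nitrogens and two carbons, closed by these two new bonds. N6 and N8 carry no formal charge in this ring, and C5 stands between the ring atoms that bear the aryl and methyl groups.

The geometries come from B3LYP-D3(BJ)/def2-SVP; the barriers, electronic energies in the gas phase, count from the complex of the two partners. 26.5 kcal/mol at M06-2X/def2-TZVP, 24.1 kcal/mol at ωB97M-V/def2-TZVP: this step's barrier moves by -2.4 kcal/mol between the two. In its class the 93 steps computed alike have a median move of -2.4 kcal/mol; eight of ten moves range from -2.8 kcal/mol to -1.9 kcal/mol: this step lies inside that span. With the median of the class added, the barrier at M06-2X/def2-TZVP met the one at ωB97M-V/def2-TZVP within 0.5 kcal/mol in eight of ten or more of the counted steps; the same sum and allowance serve for a next step computed alike. By themselves this step's two barriers differ by 2.4 kcal/mol; after the median is added the sum, 24.1 kcal/mol, stands 0.0 kcal/mol away, within the allowance. This step belongs to the 93 steps counted.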